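Start with what the drawings show. In `Cl[C:5](=[CH2:2])[CH:6]=[O:4]` the carbon C5 carries the chlorine, a methylene end C2 through a double bond, and the formyl carbon C6, which is doubly bonded to O4. The four atoms C2, C5, C6 and O4 make one conjugated chain. In `C1C[CH:3]=[CH:8]O1` the double bond joins C3 and C8 inside a five-membered ring, and C8 is the carbon bonded to the ring oxygen.

Which bonds must change to give `Cl[C:5]1=[CH:6][O:4][C@@H:3]2CCO[C@@H:8]2[CH2:2]1`? C2-C8 forms and O4-C3 forms, so a new six-membered ring is fused onto the five-membered one. Inside the chain, C2-C5 drops to a single bond, C6-O4 drops to a single bond, and C5-C6 rises to a double bond. The ring bond C8-C3 drops to a single bond. At the transition state the reacting atoms form a ring of six, and the arrangement is exo.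

What would one expect from the structures alone? The forecaster reasoned that chlorine and the formyl group should leave C2 poor in electrons. It reasoned, mistakenly, that the ring oxygen should make C8 the nucleophilic end of the double bond; in an enol ether that end is the far carbon, here C3. On that mistaken premise the carbon-carbon bond was expected to change before the carbon-oxygen bond, with the second closing as positive character on C3 would collapse onto O4. The forecaster thought that no intermediate would intervene, so that the path should run in one stage. With one bond advanced and the other still long, the forecaster judged that the transition state would be central. The forecaster assumed that partners of this kind should react readily, and it guessed the barrier on that ground.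

Two conventions come before any number. For the energies, the level is B3LYP-D3(BJ)/def2-SVP in the gas phase and the energies are given in electronic energy, unless something else is named; a barrier is counted from the complex of the two partners. For the bonds, by bond order is meant the Wiberg bond order in the IAO basis, by charge the IAO charge.

Where do the two pairs of atoms stand at the start of the stretch? 1% into the stretch of the path in which the bonds change, the electronic energy at B3LYP-D3(BJ)/def2-SVP in the gas phase stands at 12.6 kcal/mol above the complex of the two partners; C2-C8 is 2.54 Å long (bond order 0.07), O4-C3 is 2.52 Å long (0.05).

Where does the transition state lie? The computed path says that the transition state lies at 44% of the stretch of the path in which the bonds change. On its position, the blind forecast that the transition state would be central does not hold: judged by how far the bond changes have come, the transition state is early.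

How high is it? The climb ends in a barrier in electronic energy above the complex of the two partners at B3LYP-D3(BJ)/def2-SVP in the gas phase that comes to 25.5 kcal/mol. Single points on the same geometries yield a barrier in electronic energy above the complex of the two partners at ωB97M-V/def2-TZVP//B3LYP-D3(BJ)/def2-SVP in the gas phase that comes to 29.7 kcal/mol. As to the height, the blind forecast of 21.0 kcal/mol for the barrier in electronic energy above the complex of the two partners at B3LYP-D3(BJ)/def2-SVP in the gas phase lies 4.5 kcal/mol under the calculated value.

What do the two new bonds look like just past the top? 51% into the stretch of the path in which the bonds change, the electronic energy at B3LYP-D3(BJ)/def2-SVP in the gas phase stands at 24.4 kcal/mol above the complex of the two partners; C2-C8 is 1.95 Å long (bond order 0.58), O4-C3 is 2.11 Å long (0.38).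

Is there any stop between the two ends? The blind forecast that the path would run in one stage holds: the path runs in one stage.

And the sequence of the two bonds? At the saddle point itself, C2-C8 is further along than O4-C3 at the transition state. Along the whole path, the blind forecast that C2-C8 would change before O4-C3 along the path has the numbers leaning for it: they put C2-C8 ahead, though not by enough on every measure for a firm call.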